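How much does the barrier of this step differ between two kinds of calculation on one set of geometries, and what do I allow for on a next step of its class?

Let us begin with the drawing: `O=[C:6]=[C:4](C1OCCO1)/[CH:7]=[CH:2]\[CH:9]=[CH2:8]>>O=[C:6]1[CH2:8][CH:9]=[CH:2][CH:7]=[C:4]1C1OCCO1`.

The step drawn here, read from left to right, is a six-electron ring closure of a dienylketene to a cyclohexa-2,4-dienone.

Look at the two reacting atoms and their neighbours. C6 is the ketene carbon that carries the oxygen, and its only other bond is the double bond to C4. C8 is a methylene end with two hydrogens and no substituent, and its neighbour C9 carries one hydrogen. C4 bears a dioxolane ring, five-membered with three carbons and two oxygens, attached through the carbon that lies between the two oxygens. C4 is also bonded to C7, and the chain runs on from there through C2 and C9 to C8, with one hydrogen each on C7 and C2.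

C6-C8 is the new bond. C6-C4 drops to a single bond, C4-C7 rises to a double bond, C7-C2 drops to a single bond, C2-C9 rises to a double bond, and C9-C8 drops to a single bond. New in the product is a six-membered carbon ring, in which C6 is a ketone carbon and C8 a ring methylene.

Gas phase, electronic energies, barriers from the reactant at its lowest located minimum; the geometries come from B3LYP-D3(BJ)/def2-SVP.

+0.8 kcal/mol: by so much this step's barrier moves from B3LYP-D3(BJ)/def2-SVP, 11.4 kcal/mol, to B3LYP-D3(BJ)/def2-TZVP, 12.2 kcal/mol.

The class's own record, 115 steps computed alike: a median move of +1.3 kcal/mol, eight of ten from +0.9 kcal/mol to +1.8 kcal/mol: this step lies under the lower end of that span.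

For a next step of this class computed alike, add the class's median to its barrier at B3LYP-D3(BJ)/def2-SVP and allow 0.5 kcal/mol either way for the barrier at B3LYP-D3(BJ)/def2-TZVP: of the steps counted, eight of ten or more bear that out.

This step's own barriers, 11.4 kcal/mol at B3LYP-D3(BJ)/def2-SVP and 12.2 kcal/mol at B3LYP-D3(BJ)/def2-TZVP, differ by 0.8 kcal/mol; with the median added the sum reads 12.7 kcal/mol and misses by 0.5 kcal/mol: within the allowance; the allowance is the greater distance from the median to an end of the span, so a step past the end nearer the median may still lie within it.

This step belongs to the 115 steps counted.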